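`N#C[C:7]1=[CH:9][CH:4]=[CH:3]C1.C[CH:8]=[O:1]>>C[C@H:8]1[C@@:7]2(C#N)C[C@H:3]([CH:4]=[CH:9]2)[O:1]1`

`C[C:7]1=[CH:9][CH:4]=[CH:3]C1.C[CH:8]=[O:1]>>C[C@@:7]12C[C@@H:3]([CH:4]=[CH:9]1)[O:1][C@@H:8]2C`

The two reactions drawn here belong to one class: read from left to right, each is a hetero-Diels-Alder reaction of a diene with a heterodienophile.

The cyano member and the methyl member share one heterodienophile, acetaldehyde, in which the carbonyl carbon C8 carries a methyl group and a double bond to the oxygen O1. They also share the core of the diene: a cyclopentadiene ring of five carbons, with double bonds at C7-C9 and C4-C3, a single bond at C9-C4, and an unlabelled methylene carbon that links C3 to C7. The diene ends are C7 and C3. Two bonds form in each reaction: C7-C8 forms between one diene end and the carbonyl carbon, and C3-O1 forms between the other diene end and the oxygen. C8-O1 drops to a single bond. C7-C9 drops to a single bond, C4-C3 drops to a single bond, and C9-C4 rises to a double bond. As drawn, no bond breaks. The one group that is changed stands on C7: a cyano group in the cyano member, a methyl group in the methyl member. It therefore sits directly on an atom that gains a bond. Each product is a bicyclic ether: a six-membered ring of C7, C8, O1, C3, C4 and C9, bridged between C7 and C3 by the methylene carbon.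

Both media are asked on one set of geometries, optimised in the gas phase; a barrier means, for both members, the height above the separated molecules; every barrier below is an electronic energy at B3LYP-D3(BJ)/def2-SVP; two barriers that lie 1.0 kcal/mol or less apart count as too close to call. The members are compared by their exo transition states, and the endo ones are left out. In the gas phase one finds a barrier of 20.3 kcal/mol for the cyano member and of 20.1 kcal/mol for the methyl member, a gap of 0.2 kcal/mol: too close to call. In a conductor-like polarizable continuum model of acetonitrile, the cyano member has a barrier of 22.6 kcal/mol and the methyl member one of 21.2 kcal/mol; the gap is 1.4 kcal/mol, and the lower barrier is the methyl member's. The barriers move by +2.3 kcal/mol for the cyano member and by +1.1 kcal/mol for the methyl member between the gas phase and the conductor-like model of acetonitrile; the methyl member's barrier less the cyano member's makes a gap of -0.2 kcal/mol before the change and of -1.4 kcal/mol after, a move of 1.2 kcal/mol. Across 501 counted pairs of 513 reactions in this class, the sizes of the moves have these medians: 0.9 kcal/mol for a barrier, 0.6 kcal/mol for a gap; for eight of ten gaps the move is 1.3 kcal/mol or less; 350 of the pairs have a gap that is called in the gas phase: in the conductor-like model of acetonitrile the order is kept in 322 of these, turned round in none and too close to call in 28; this pair is among those counted. As for a further pair of this class, carry the gap over from the gas phase to the conductor-like model of acetonitrile unchanged and allow 1.3 kcal/mol, which covers eight cases of ten; against a gap's 0.6 kcal/mol, a barrier's own median move is 0.9 kcal/mol: more, but not twice as much; how true the continuum model is lies outside these numbers. The gap of this pair moves by 1.2 kcal/mol, which lies within the 1.3 kcal/mol of eight in ten; in the gas phase the two are too close to call; in the conductor-like model of acetonitrile the methyl member has the lower barrier.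

How often such an estimate holds was counted on some computed cases of the class; for further cases it may hold less often.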